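`O=c1o[cH:3][cH:4][cH:6][cH:9]1.CC/[CH:1]=[CH:8]\C>>CC[C@@H:1]1[C@H:3]2OC(=O)[C@H:9]([CH:6]=[CH:4]2)[C@@H:8]1C`

`O=c1o[cH:3][cH:4][cH:6][cH:9]1.C/[CH:8]=[CH:1]\Cl>>C[C@@H:8]1[C@H:9]2C(=O)O[C@H:3]([CH:4]=[CH:6]2)[C@@H:1]1Cl`

Each of the two reactions drawn here, read from left to right, is a Diels-Alder reaction of a 2-pyrone with an alkene.

The ethyl member and the chloro member share one diene, the pyrone, a six-membered lactone whose ring carbons C3, C4, C6 and C9 lead from the carbon on the ring oxygen to the carbon on the carbonyl group. The partner in each is an alkene with the double bond C8-C1, and C8 carries a methyl group in both. The same two bonds form: C9-C8 joins the carbonyl-side end of the diene to the methyl-bearing alkene carbon, and C3-C1 joins the oxygen-side end to the other alkene carbon. No bond breaks as drawn. C8-C1, C9-C6 and C4-C3 each drop to a single bond, and C6-C4 rises to a double bond. The one group that changes is the substituent on C1: an ethyl group in the ethyl member, a chlorine atom in the chloro member. It stands directly on a reacting atom, the one that forms C3-C1. The product of each member is a bridged bicyclic lactone. Its bridgehead carbons are C3 and C9, linked by the lactone bridge, by the alkene bridge of C4 and C6, and by the saturated bridge of C1 and C8.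

Each structure is optimised at B3LYP-D3(BJ)/def2-SVP, and the harmonic frequencies are computed on it at the same level; no lower barrier is named where the two lie within 1.0 kcal/mol; the two barriers have the same kind of zero: the separated molecules; the level and the medium stay the same throughout: B3LYP-D3(BJ)/def2-SVP, in the gas phase; the free energies are for 298.15 K, each molecule taken as an ideal gas at 1 atm; from two separated molecules a barrier in free energy also counts the free motion that is lost when the two move as one at the saddle point, which the electronic energy leaves out.

In electronic energy one finds a barrier of 16.3 kcal/mol for the ethyl member and of 17.7 kcal/mol for the chloro member: the ethyl member has the lower barrier, by 1.4 kcal/mol.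

The barriers in free energy are 31.9 kcal/mol for the ethyl member and 32.9 kcal/mol for the chloro member: the two lie 1.0 kcal/mol apart, too close to call.

The ethyl member's barrier moves by +15.6 kcal/mol from electronic energy to free energy, the chloro member's by +15.2 kcal/mol; with its sign, as the chloro member's barrier less the ethyl member's, the gap reads +1.4 kcal/mol and then +1.0 kcal/mol: a move of 0.4 kcal/mol.

Over 183 counted pairs, made of 132 reactions of this class, a gap moves by 0.4 kcal/mol in the median where a barrier moves by 15.0 kcal/mol (sizes alone), and by 0.7 kcal/mol or less in eight pairs of ten; of the 132 pairs whose gap is called in electronic energy, the order in free energy is the same in 119, the reverse in 1 and too close to call in 12; the count takes in this pair too.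

With a further pair of the class in view, take the gap in electronic energy as the estimate of the gap in free energy, usually to within 0.7 kcal/mol; the barriers themselves move at least twice as far: 15.0 kcal/mol in the median against 0.4 kcal/mol; what is counted is what the change of the kind of energy does to a pair's gap, not the error of the harmonic treatment.

This pair's gap moves by 0.4 kcal/mol, within the allowance of 0.7 kcal/mol; the ethyl member has the lower barrier in electronic energy; in free energy the two are too close to call.

How often such an estimate holds was counted on some computed cases of the class; for further cases it may hold less often.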